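`C[C:2](=[O:10])[C:4](CC#N)=[C:8]=[O:3].C[C:9](C(F)(F)F)=[O:5]>>C[C:2]1=[C:4](CC#N)[C:8](=[O:3])[O:5][C@@:9](C)(C(F)(F)F)[O:10]1`

`C[C:2](=[O:10])[C:4](c1ccco1)=[C:8]=[O:3].C[C:9](C(F)(F)F)=[O:5]>>C[C:2]1=[C:4](c2ccco2)[C:8](=[O:3])[O:5][C@:9](C)(C(F)(F)F)[O:10]1`

One class holds both reactions shown: taken from left to right as drawn, either one is a [4+2] cycloaddition of an alpha-oxoketene with a carbonyl compound to a 1,3-dioxin-4-one.

One group is swapped, and that is the whole change: the cyanomethyl member has a cyanomethyl group on C4, and the 2-furyl member has a 2-furyl group there. Left-hand side, both members: two separate molecules. One is the alpha-oxoketene, where C4 is bonded to C2, the carbon of a methyl ketone carrying O10, and to C8, the ketene carbon carrying O3. The other is the same partner in both, a ketone whose carbonyl carbon C9 bears O5, a methyl group and a trifluoromethyl group. Right-hand side, both members: one molecule, with a six-membered ring running C2, C4, C8, O5, C9, O10. Two bonds form: O10-C9 and C8-O5. No link between two atoms is gone outright; what goes is three double bonds. O10-C2 drops to a single bond, C4-C8 drops to a single bond, and C9-O5 drops to a single bond. C2-C4 rises to a double bond. Note for later: the varied group sits directly on C4 on both sides, and C4 is itself an atom whose bonds change, through C2-C4 and C4-C8. On the right-hand side C4 is a ring carbon next to C8, one end of C8-O5. Either way round the ring, two atoms separate C4 from C9.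

Lower means more negative or less positive, and a lower member is named only where the two differ by more than 1.0 kcal/mol; what is compared throughout is the electronic reaction energy in the gas phase; at neither level is a structure relaxed again: reactants and products stand as optimised at B3LYP-D3(BJ)/def2-SVP; for both members the reaction energy is taken between the separate, relaxed molecules of the two sides, right-hand side less left-hand side.

The cyanomethyl member's reaction energy at B3LYP-D3(BJ)/def2-SVP amounts to -34.9 kcal/mol, the 2-furyl member's to -34.8 kcal/mol; the two differ by 0.1 kcal/mol: too close to call.

At ωB97M-V/def2-TZVP the reaction energy of the cyanomethyl member is -33.3 kcal/mol and that of the 2-furyl member -31.8 kcal/mol; the two differ by 1.5 kcal/mol, with the cyanomethyl member the lower.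

The 2-furyl member's reaction energy less the cyanomethyl member's equals the energy of an exchange on paper, in which the 2-furyl member's reaction runs forwards and the cyanomethyl member's backwards.

The step from B3LYP-D3(BJ)/def2-SVP to ωB97M-V/def2-TZVP changes the reaction energy of the cyanomethyl member by +1.6 kcal/mol and that of the 2-furyl member by +3.0 kcal/mol; that takes the difference from +0.1 kcal/mol to +1.5 kcal/mol: a change of 1.4 kcal/mol.

The count for this class covers 824 pairs built from 468 reactions: a pair's difference changes by a median of 0.6 kcal/mol, against 1.3 kcal/mol for a reaction energy alone, both as sizes; in eight pairs out of ten the change is 1.4 kcal/mol or less; 551 pairs can be ranked at B3LYP-D3(BJ)/def2-SVP, and at ωB97M-V/def2-TZVP the ranking is unchanged in 472, reversed in 1 and lost, as too close, in 78; this pair is one of the pairs counted for the class.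

If a pair is a new one of this class, take the difference as it stands at B3LYP-D3(BJ)/def2-SVP and use that value at ωB97M-V/def2-TZVP: eight pairs out of ten stay within 1.4 kcal/mol; the lower member stays the lower in 472 of 551 pairs that can be ranked; one reaction energy alone shifts by 1.3 kcal/mol in the median, at least double the 0.6 kcal/mol of a difference; the accuracy of either level is not what these counts test.

The rule, applied to this pair, misses by 1.4 kcal/mol, within the 1.4 kcal/mol allowed; the call is too close at B3LYP-D3(BJ)/def2-SVP; at ωB97M-V/def2-TZVP the lower reaction energy belongs to the cyanomethyl member.

How often such an estimate holds was counted on some computed cases of the class; for further cases it may hold less often.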